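How far along its path does the saddle point of this step lie, and does that go with the other steps of its class?

Let us start from the drawing, `C/[N:1]=[C:9](\c1ccc(-c2ccccc2F)cc1)[N:8]=[N+:7]=[N-:2]>>C[n:1]1[c:9](-c2ccc(-c3ccccc3F)cc2)[n:8][n:7][n:2]1`. Read the left side atom by atom. N1 carries a methyl group and is double-bonded to C9, so the reactant holds an imine unit. Besides N1, C9 bears two groups. One is an azide group, attached through N8, with the chain running N8, N7, N2. In that chain N7 carries the formal positive charge, and N2, the terminal nitrogen, carries the formal negative charge. The other group on C9 is a benzene ring, bonded directly to it. Opposite that point of attachment, this ring carries a second benzene ring, and the second ring has a fluorine atom on the carbon next to the junction between the two rings. So the aryl group and the azide group both sit on C9, the methyl group sits on N1, and N2 bears no substituent. The fluorine stands on the outer ring.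

The step drawn here, read from left to right, is an azide-tetrazole ring closure.

Now follow the atoms from left to right. N1 and N2 are unbonded in the reactant and bonded in the product. N1-N2 forms, and it is the one new bond of the step. Nothing breaks, and reactant and product hold the same atoms. N1 is joined to N2, so a ring closes. The product, `C[n:1]1[n:2][n:7][n:8][c:9]1-c1ccc(-c2ccccc2F)cc1`, has a five-membered ring of four nitrogen atoms and one carbon atom, and it carries no formal charges as drawn. Going round that ring, the order is N1, C9, N8, N7, N2, and back to N1. If the ring is written with alternating bonds, C9-N8 rises to a double bond, and N1-C9 and N7-N8 each drop to a single bond. The methyl group stays on N1 and the aryl group stays on C9, so the two substituents end up on neighbouring ring atoms.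

Counted from the minimum at the reactant end of the path, the energies are electronic, at B3LYP-D3(BJ)/def2-SVP in the gas phase; how far a bond has come is measured by the share made of its change in Wiberg bond order from end to end of the path. 13.0 kcal/mol up to the saddle point, -18.3 kcal/mol from end to end of the path. At the saddle point N1-N2 measures 2.20 Å (bond order 0.32). At the saddle point the forming bond has come 23% of its way; its class, 382 steps computed alike, has a median of 36%, with eight of ten from 23% to 39%: this step lies at the lower edge of that span, within a point of its end. These steps split at their median reaction energy, +0.9 kcal/mol: the half with the lower reaction energies has its saddle points at a median of 25%, the other half at 38%: in this class the bonds have come less far at the saddle points of the steps with the lower reaction energies; this step is of the half with the lower reaction energies. Beside two other classes computed alike, from the most downhill on, each with its median reaction energy and the median of how far the bonds have come at its saddle points: 165 steps of the kind a Curtius rearrangement: -47.7 kcal/mol, 35%; 45 steps of the kind a 1,3-dipolar cycloaddition of an azimine to an alkene: -26.9 kcal/mol, 39%; this step's own class, 382 steps: +0.9 kcal/mol, 36%. Within 13 points of the median of this step's class: there lie eight of ten or more of its steps, and so much a next step of the class has to allow for; less far the lower that next step's reaction energy. At the more reliable ωB97M-V/def2-TZVP the median reaction energy for this step's class would be about -5 kcal/mol in place of +0.9 kcal/mol, so over half of the steps counted for it are downhill, not uphill. At ωB97M-V/def2-TZVP the median reaction energy for the Curtius rearrangement would be about -56 kcal/mol in place of -47.7 kcal/mol.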